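A: Look at the methyl member as drawn, `[H]/N=[C:3]([C:7](N)=O)/[C:9](C)=[N:2]/[H]`. C3 carries the carbamoyl carbon C7 and an imine nitrogen of its own. Its neighbour C9 carries the imine nitrogen N2 and a methyl group.

B: And the hydrogen member?

A: `[H]/N=[C:3]([C:7](N)=O)/[CH:9]=[N:2]/[H]`, alike in everything except that C9 bears a hydrogen where the methyl stood. Set reactant beside product, `[H]/N=[C:3]([C:7](N)=O)/[C:9](C)=[N:2]/[H]>>C[C:9]([NH:2][C:7](N)=O)=[C:3]=N`. C7-N2 forms and C7-C3 breaks. C3-C9 rises to a double bond, and C9-N2 drops to a single bond. C3, C9, N2 and C7 make a ring of four atoms at the saddle point.

B: Where does the varied group sit relative to that ring?

A: On C9, a ring atom. C9 has no part in the forming or the breaking bond, and it is bonded to C3 and to N2, one atom of each.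

B: What would one expect from the structures alone?

A: The forecaster reasoned that the methyl group would push the reactant up a little through its closeness to the neighbouring amide. It also expected an alkyl group on C9 to donate into the growing unsaturation toward C3 and into a partly positive N2. The forecaster thought the methyl group would not obstruct the migrating carbamoyl group. The methyl member should then have the barrier below the other.

B: Before any energy, the conventions.

A: Here unless something else is named, an energy here is an electronic energy at B3LYP-D3/TZVP in the gas phase, and a barrier is counted from the reactant as the data set optimised it on its own. The energies are the RGD1 data set's own, at B3LYP-D3/TZVP; the set assigned each saddle point to its reaction with a trained classifier and reports no path followed from any of them at a DFT level; bond orders and charges are ours, at B3LYP-D3(BJ)/def2-SVP on the data set's geometries.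

B: What does the change on C9 do to the barrier?

A: The calculation gives this much: the barrier in electronic energy at B3LYP-D3/TZVP in the gas phase (above the reactant as the data set optimised it on its own) of the methyl member and that of the hydrogen member lie 0.3 kcal/mol apart, which counts as about the same.

B: On which member has the lower barrier?

A: On that point, the blind forecast that the methyl member would have the lower barrier does not hold: the barrier in electronic energy at B3LYP-D3/TZVP in the gas phase (above the reactant as the data set optimised it on its own) for the hydrogen member, 62.4 kcal/mol, and that for the methyl member, 62.1 kcal/mol, are about the same.

B: Now the two saddle points. What do bond order and charge mean here?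

A: In what comes next, the bond orders are of Wiberg's kind, in the IAO basis and the charges are IAO charges, at B3LYP-D3(BJ)/def2-SVP on the data set's geometries. For both, the transition state is late in both members.

B: C7-N2 and C7-C3, and the atoms at their ends?

A: By the calculation, the two members are about the same in the mean share of their change in bond order that the two forming and breaking bonds have made, the charge on C7, the charge on N2 and the synchronicity, all at the transition state.

B: That leaves C3, next to the varied position.

A: There the calculation finds that the charge on C3 at the transition state of the methyl member, -0.17 e, is more negative than that at the transition state of the hydrogen member, -0.13 e.

B: And the product side, where C9 is doubly bonded to C3?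

A: According to the calculation, the reaction energy in electronic energy at B3LYP-D3/TZVP in the gas phase (between the molecules of the two sides, each as the data set optimised it on its own) for the hydrogen member, 4.0 kcal/mol, is lower than that for the methyl member, 10.7 kcal/mol.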